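`C[N:6]([C:8](c1ccc(Br)cc1)=[O:7])[SiH:5](C)C>>C/[N:6]=[C:8](\c1ccc(Br)cc1)[O:7][SiH:5](C)C`

`C[N:6]([C:8](C(F)F)=[O:7])[SiH:5](C)C>>C/[N:6]=[C:8](\C(F)F)[O:7][SiH:5](C)C`

The two reactions drawn here belong to one class: read from left to right, each is a 1,3-shift of a silyl group from nitrogen to oxygen.

The single change between the two structures is the group on C8: a six-membered aromatic ring in the 4-bromophenyl member, with its bromine atom at the ring position opposite the bond to C8, and a carbon bearing two fluorine atoms and one hydrogen in the difluoromethyl member. Each reactant is an amide. C8 carries O7 as its carbonyl oxygen and is bonded to N6, which bears a methyl group and a silyl group. The silicon of that group, Si5, holds two methyl groups and one hydrogen. In both members, Si5-O7 forms and Si5-N6 breaks. In the drawing, N6-C8 rises to a double bond and C8-O7 drops to a single bond. The changed group is attached directly to C8. This carbon makes and breaks no bond to silicon; it stands next to N6 and O7, the two atoms that do. Each product is a silyl imidate: N6 keeps its methyl group and is doubly bonded to C8, and O7 links C8 to Si5.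

Two barriers that lie 1.0 kcal/mol or less apart count as too close to call; a barrier means, for both members, the height above the reactant at its lowest located minimum; the geometries come from B3LYP-D3(BJ)/def2-SVP for both kinds of energy, the harmonic frequencies from the same level; the numbers compared are barriers at B3LYP-D3(BJ)/def2-SVP in the gas phase; a zero-point-corrected energy holds the electronic energy and the zero-point energy of the harmonic vibrations. In electronic energy, the 4-bromophenyl member has a barrier of 14.2 kcal/mol and the difluoromethyl member one of 18.4 kcal/mol: the two lie 4.2 kcal/mol apart, and the 4-bromophenyl member has the lower barrier. The 4-bromophenyl member's barrier stands at 13.7 kcal/mol and the difluoromethyl member's at 17.7 kcal/mol in the zero-point-corrected energy, a gap of 4.0 kcal/mol with the 4-bromophenyl member as the lower. Going from electronic energy to the zero-point-corrected energy, the barrier of the 4-bromophenyl member moves by -0.5 kcal/mol, that of the difluoromethyl member by -0.7 kcal/mol; the gap, the difluoromethyl member's barrier less the 4-bromophenyl member's, goes from +4.2 kcal/mol to +4.0 kcal/mol: a move of 0.2 kcal/mol. For the 244 pairs counted in this class, which 171 reactions make up, the sizes of the moves have these medians: 0.5 kcal/mol for a barrier, 0.2 kcal/mol for a gap; for eight of ten gaps the move is 0.3 kcal/mol or less; where the gap is called in electronic energy, in 162 pairs, the order holds in the zero-point-corrected energy in 151, turns in none and is too close to call in 11; this pair is among those counted. When a further pair of the class is taken up, the gap in electronic energy carries over to the zero-point-corrected energy as it is, within 0.3 kcal/mol in eight cases of ten; a barrier by itself moves by 0.5 kcal/mol in the median, at least twice as far as a gap (0.2 kcal/mol); these numbers leave aside how near the harmonic treatment comes to the truth. Worked on this pair: a move of 0.2 kcal/mol, within the allowance of 0.3 kcal/mol; the pair's order holds: the 4-bromophenyl member has the lower barrier in electronic energy and in the zero-point-corrected energy.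

How often such an estimate holds was counted on some computed cases of the class; for further cases it may hold less often.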